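The reactant `C[C@H:9]1[S:5][CH:2]=[C:7]1OC(F)(F)F` is a four-membered ring of one sulfur and three carbons. A methyl group and a hydrogen sit on C9, which is bonded to S5 and to C7. Next to it, C7 bears a trifluoromethoxy group and is double-bonded to C2, and C2 carries a hydrogen and is bonded to S5. The step as drawn is `C[C@H:9]1[S:5][CH:2]=[C:7]1OC(F)(F)F>>C/[CH:9]=[C:7](\OC(F)(F)F)[CH:2]=[S:5]`.

The step drawn here, read from left to right, is a four-electron ring opening of a 2H-thiete.

Which bonds must change? Comparing the two drawings, S5-C9 breaks, and no new bond forms between atoms that were apart. S5-C2 rises to a double bond, C7-C9 rises to a double bond, and C2-C7 drops to a single bond.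

How far has each of these bonds moved at the saddle point? Bond orders are Wiberg bond orders in the IAO basis and charges are IAO charges, at B3LYP-D3(BJ)/def2-SVP. For the breaking bond, the calculation places an S5-C9 distance of 1.89 Å at the reactant end of the path beside an S5-C9 distance of 2.48 Å at the transition state. How much of that bond remains? The optimised structure leaves S5-C9 with a bond order of 0.57, and S5-C9 has covered 47% of the way to its product bond order.

What of the other three bonds at that point? The same structure has S5-C2 with a bond order of 1.37, C7-C9 with a bond order of 1.25 and C2-C7 with a bond order of 1.54.

Which end of the breaking bond takes up electrons as it stretches? The sulfur end goes from 0.11 e on S5 at the reactant end of the path to -0.04 e on S5 at the transition state. The carbon end goes from -0.14 e on C9 at the reactant end of the path to -0.03 e on C9 at the transition state.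

Where between reactant and product does this structure lie? The saddle point is central. Does the path pass through more than one stage? The path runs in one stage.

How high is the climb to this point? The level is ωB97M-V/def2-TZVP//B3LYP-D3(BJ)/def2-SVP in the gas phase, the energies are given in electronic energy and a barrier is counted from the reactant at its lowest located minimum, unless something else is named. The step has a barrier that comes to 27.4 kcal/mol above the reactant at its lowest located minimum, in electronic energy at ωB97M-V/def2-TZVP//B3LYP-D3(BJ)/def2-SVP in the gas phase.

Where does the step end, with the open chain `C/C=C(/C=S)OC(F)(F)F`? It closes with a reaction energy that comes to -2.8 kcal/mol between the reactant and the product, each at its lowest located minimum, in electronic energy at ωB97M-V/def2-TZVP//B3LYP-D3(BJ)/def2-SVP in the gas phase.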